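`O=C1CC/[N+:1](=[CH:4]\c2ccc(F)cc2)[N-:2]1.C[CH:8]=[O:7]`

One partner is a five-membered ring that holds a carbonyl group, two methylene groups and two neighbouring nitrogen atoms. These nitrogens are N1 and N2. N2 carries the formal negative charge and is bonded to the carbonyl carbon of the ring. N1 carries the formal positive charge and is bonded to a ring methylene group. N1 also has a drawn double bond to C4, and C4 bears a hydrogen and a phenyl ring with a fluorine atom opposite the point of attachment. The other partner is acetaldehyde, whose carbonyl carbon C8 bears a methyl group and a hydrogen, and whose oxygen is O7. The reaction as drawn is `O=C1CC/[N+:1](=[CH:4]\c2ccc(F)cc2)[N-:2]1.C[CH:8]=[O:7]>>C[C@H:8]1[C@H:4](c2ccc(F)cc2)[N:1]2CCC(=O)[N:2]2[O:7]1`.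

Which bonds change? C4-C8 forms and N2-O7 forms. C4-N1 drops to a single bond, and C8-O7 drops to a single bond. The product as drawn holds two five-membered rings that share both nitrogen atoms.

The step drawn here, read from left to right, is a 1,3-dipolar cycloaddition of an azomethine imine to a carbonyl group. This way round is one of two ways in which these two partners could add; calculation alone does not settle which way such partners take in an experiment.

How high is the barrier of this step? The saddle point in question is the exo one. Energies are given in electronic energy at ωB97M-V/def2-TZVP//B3LYP-D3(BJ)/def2-SVP in the gas phase and a barrier is counted from the separated molecules, unless something else is named. The calculation arrives at a 20.1 kcal/mol barrier at ωB97M-V/def2-TZVP//B3LYP-D3(BJ)/def2-SVP in the gas phase, in electronic energy, above the separated molecules.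

The two partners can also meet in a complex. What happens to the count if it starts there? The step then faces a 29.6 kcal/mol barrier at ωB97M-V/def2-TZVP//B3LYP-D3(BJ)/def2-SVP in the gas phase, in electronic energy, above the complex of the two partners. And how far apart do the two starting points lie at the level of the geometries? Counted from the complex of the two partners the barrier in electronic energy at B3LYP-D3(BJ)/def2-SVP in the gas phase is 11.2 kcal/mol higher than counted from the separated molecules. Keep basis-set superposition in mind: with a double-zeta basis, partners that sit close use each other's basis functions, so the complex and the saddle point both come out a few kcal/mol too low relative to the separated molecules. That settles the starting point.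

Now the geometries stay as they are and the level changes. What does each level give? On the geometries optimised at B3LYP-D3(BJ)/def2-SVP, the saddle point's and those of the minima on both sides, the barrier in electronic energy above the separated molecules in the gas phase comes to 20.0 kcal/mol at B3LYP-D3(BJ)/def2-SVP, 24.9 kcal/mol at B3LYP-D3(BJ)/def2-TZVP, 20.7 kcal/mol at PBE0-D3(BJ)/def2-TZVP, 20.2 kcal/mol at ωB97X-D/6-311+G(d,p) and 20.1 kcal/mol at ωB97M-V/def2-TZVP. Each of these can be set against the level of the geometries. For the first pair, going from B3LYP-D3(BJ)/def2-SVP to B3LYP-D3(BJ)/def2-TZVP//B3LYP-D3(BJ)/def2-SVP, in electronic energy in the gas phase, raises the barrier, counted from the separated molecules, by 4.9 kcal/mol. For the next, going from B3LYP-D3(BJ)/def2-SVP to PBE0-D3(BJ)/def2-TZVP//B3LYP-D3(BJ)/def2-SVP, in electronic energy in the gas phase, moves the barrier, counted from the separated molecules, by 0.7 kcal/mol: the two values count as about the same. For the third, going from B3LYP-D3(BJ)/def2-SVP to ωB97X-D/6-311+G(d,p)//B3LYP-D3(BJ)/def2-SVP, in electronic energy in the gas phase, moves the barrier, counted from the separated molecules, by 0.2 kcal/mol: the two values count as about the same.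

What remains is the medium, with two continuum models for each of two solvents. Going from the gas phase to a conductor-like polarizable continuum model of acetonitrile at B3LYP-D3(BJ)/def2-SVP, in electronic energy, raises the barrier, counted from the separated molecules, by 4.8 kcal/mol. With the second model, going from the gas phase to the SMD (solvation model based on density) continuum model of acetonitrile at B3LYP-D3(BJ)/def2-SVP, in electronic energy, raises the barrier, counted from the separated molecules, by 4.5 kcal/mol. In the other solvent, going from the gas phase to a conductor-like polarizable continuum model of toluene at B3LYP-D3(BJ)/def2-SVP, in electronic energy, raises the barrier, counted from the separated molecules, by 2.6 kcal/mol. With its second model, going from the gas phase to the SMD (solvation model based on density) continuum model of toluene at B3LYP-D3(BJ)/def2-SVP, in electronic energy, raises the barrier, counted from the separated molecules, by 2.9 kcal/mol.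

Where does the step lead? The step has a reaction energy of 27.3 kcal/mol at B3LYP-D3(BJ)/def2-SVP in the gas phase, in electronic energy, between the minima at the two ends of the path. It also has a reaction energy of 17.5 kcal/mol at ωB97M-V/def2-TZVP//B3LYP-D3(BJ)/def2-SVP in the gas phase, in electronic energy, between the minima at the two ends of the path.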